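`CC(C)[C:2](=[O:9])[N:8](C)[SiH:5](C)C>>CC(C)/[C:2]([O:9][SiH:5](C)C)=[N:8]\C`

`C[N:8]([CH:2]=[O:9])[SiH:5](C)C>>C/[N:8]=[CH:2]/[O:9][SiH:5](C)C`

Each of the two reactions drawn here, read from left to right, is a 1,3-shift of a silyl group from nitrogen to oxygen.

Both reactions share the same silyl unit: Si5 carries one hydrogen atom and two methyl groups, and it starts on N8, an amide nitrogen that also bears a methyl group. In both reactants, C2 is the carbonyl carbon, double-bonded to O9 and single-bonded to N8. The isopropyl member starts from the silylated amide of isobutyric acid, the hydrogen member from the silylated formamide. In each reaction the Si5-O9 bond forms and the Si5-N8 bond breaks. As drawn, the N8-C2 bond rises to a double bond and the C2-O9 bond drops to a single bond. The one group that is changed stands on C2: an isopropyl group, joined through its methine carbon, in the isopropyl member, and a hydrogen atom in the hydrogen member. C2 keeps the same three neighbours throughout, and it lies between N8 and O9. The changed group therefore sits next to the two atoms that exchange the silicon. Each product is a silyl imidate, with the silyl group on O9 and a carbon-nitrogen double bond.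

The geometries come from B3LYP-D3(BJ)/def2-SVP for both levels; every barrier below is an electronic energy in the gas phase; a barrier means, for both members, the height above the reactant at its lowest located minimum; gaps of 1.0 kcal/mol or less are left uncalled.

The isopropyl member's barrier stands at 14.6 kcal/mol and the hydrogen member's at 19.0 kcal/mol at M06-2X/def2-TZVP, a gap of 4.4 kcal/mol with the isopropyl member as the lower.

The barriers at ωB97M-V/def2-TZVP are 13.0 kcal/mol for the isopropyl member and 17.6 kcal/mol for the hydrogen member, a gap of 4.6 kcal/mol with the isopropyl member as the lower.

Going from M06-2X/def2-TZVP to ωB97M-V/def2-TZVP, the barrier of the isopropyl member moves by -1.6 kcal/mol, that of the hydrogen member by -1.4 kcal/mol: the gap (the hydrogen member's barrier less the isopropyl member's) goes from +4.4 kcal/mol to +4.6 kcal/mol and so moves by 0.2 kcal/mol.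

Taking the counted pairs of the class together, 244 pairs of 171 reactions, the median size of a barrier's move is 1.3 kcal/mol, that of a gap's move 0.3 kcal/mol; 0.7 kcal/mol or less is the move of eight gaps in ten; where the gap is called at M06-2X/def2-TZVP, in 154 pairs, the order holds at ωB97M-V/def2-TZVP in 135, turns in none and is too close to call in 19; this pair is among those counted.

If a further pair of this class is in question, the estimate of the gap at ωB97M-V/def2-TZVP is the gap at M06-2X/def2-TZVP, to within 0.7 kcal/mol in eight cases of ten; the barriers themselves move at least twice as far: 1.3 kcal/mol in the median against 0.3 kcal/mol; what is counted is what the change of level does to a pair's gap, not the error of either level.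

For this pair the gap's move is 0.2 kcal/mol: within the 0.7 kcal/mol that covers eight cases of ten; the order of the two holds, with the isopropyl member the lower at M06-2X/def2-TZVP as at ωB97M-V/def2-TZVP.

How often such an estimate holds was counted on some computed cases of the class; for further cases it may hold less often.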